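`C(=O)(O)c1cnn(c1)-c1[nH]c(=O)c2c(cnn2Cc2c[c:6]([c:1](-[c:8]3[cH:7]ccc[c:5]3[F:2])[cH:9]c2)[F:4])n1`

How high is the barrier when the ring on C8 turns against the ring on C1 in this molecule? Start with the drawing: `C(=O)(O)c1cnn(c1)-c1[nH]c(=O)c2c(cnn2Cc2c[c:6]([c:1](-[c:8]3[cH:7]ccc[c:5]3[F:2])[cH:9]c2)[F:4])n1`

Behind the geometries and energies stands OrbMol v2, which is a neural network potential. The moving part is C8-C1, the bond joining a fluorophenyl ring to a fluorinated benzyl ring, whose benzylic carbon leads off to a fused heterocycle carrying a pyrazole acid. No bond forms or breaks: this is a biaryl-type turn through the plane. Next to the axis, C7 bears a hydrogen, C5 bears a fluorine, C9 bears a hydrogen and C6 bears a fluorine. Going through the plane brings C5 past C9 and C7 past C6.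

The forecaster looked at the link and saw that each fluorine met a hydrogen rather than the other fluorine, which made this the cheaper way through. A parent biaryl, the forecaster reasoned, paid only a little to lie flat, with the gain from sharing electrons between the rings partly offsetting the push between ortho hydrogens. Fluorine seemed small enough to add only modest strain, and a negative fluorine facing a positive hydrogen even looked slightly attractive. The forecaster also allowed that the link and the angles at C1 and C8 could open a little to relieve crowding, and placed the barrier only a little above the parent value. The benzyl link and the heterocycle were set aside as too remote to matter much. For the start, the forecaster pictured rings turned about as far as in a parent biaryl or a little further, with the ortho fluorines holding them away from the plane.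

Now for the calculation: energies first, then the geometry, with the forecast checked along the way. Counting starts at the starting form, with gas-phase electronic energy, save where noted. The run gives a barrier of 5.7 kcal/mol in electronic energy. The path was traced from one starting conformer. The thermal correction yields 6.6 kcal/mol as the free energy of activation at 298 K (low modes treated after Grimme). For the barrier in electronic energy the forecast stood at 3.0 kcal/mol, 2.7 kcal/mol too low. End minus start comes to 0.2 kcal/mol in electronic energy, and the two count as level. In free energy at 298 K the end lies at 0.0 kcal/mol against the start.

Geometry next. At the saddle point the twist of one ring against the other comes to 0°; it is about 50° in the first minimum and about 50° in the second minimum. The guess for the twist at the start, 52°, lay about 2° too wide. The torsion angle C5-C8-C1-C6 is 180° in the transition structure. The contacts come after that, at each side of the link. Where C5 passes C9, F2···H9 closes to 1.98 Å at the saddle point. At the saddle point, where C7 meets C6, H7···F4 is down to 1.98 Å. Then the link itself and its neighbouring angle. In the first minimum C8-C1 is 1.48 Å, at the saddle point 1.50 Å, in the second minimum 1.48 Å. The angle C7-C8-C1 keeps the value 122° from start to end. The potential imitates ωB97M-V with def2-TZVPD. That leaves the other route through the plane. The passage with C5 facing C6 was not computed.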